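The forecaster had before it only the drawn structures, the list of bonds that change, and the method to be used; it had no energy, no geometry and no frequency. The reactant is `[CH3:1]/[N:2]=[C:6]1\O[C@H]2C[C@@H]12`, an N-methyl imine whose carbon C6 belongs to a four-membered ring containing oxygen, itself fused to a cyclopropane. The product is `[CH2-:1][NH:2][C:6]1=[O+][C@H]2C[C@@H]12`. Between the two drawings a single hydrogen moves. C1-H1 breaks at the methyl carbon and N2-H1 forms at the neighbouring nitrogen. C1 is left with a formal negative charge, the ring oxygen carries a formal positive charge, and the bicyclic skeleton keeps all its bonds. The three reacting atoms C1, N2 and H1 must close a three-membered ring at the saddle point.

From these drawings the forecaster reasoned that the hydrogen would have to bridge two directly bonded atoms with poor overlap. It reasoned further that the charge-separated product should lie well above the neutral imine. The forecaster argued that the methyl group has no substituent to support a negative charge at C1, and it judged the nitrogen to be only a weak base. Spreading of the positive charge onto the ring oxygen was expected to help only weakly. The forecaster concluded that the barrier should exceed that of an ordinary proton transfer. Since the product was expected to be costly, the forecaster inferred that the saddle point should look like the product. The breaking bond to carbon should then be clearly stretched, and the forming bond to nitrogen was expected to be already short.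

Geometry comes before energy. At the start the calculation gives C1-H1 at 1.10 Å at the reactant end of the path, and the finished bond appears as N2-H1 at 1.02 Å at the product end of the path. Between these ends, the path runs in one stage. The located saddle point has a single imaginary frequency of 1542i cm-1, and it shows lengths of 1.14 Å for N2-H1 and 1.48 Å for C1-H1 at the transition state. Within that mode, C1-H1 makes up 69% of the stretching of the two forming and breaking bonds in the imaginary mode.

How far the electronic reorganisation has gone needs a convention: the charges are IAO charges and the bond orders are of Wiberg's kind, in the IAO basis, at B3LYP-D3(BJ)/def2-SVP. On that footing the calculation finds N2-H1 with a bond order of 0.57 at the transition state and C1-H1 with a bond order of 0.31. As an average, the two forming and breaking bonds have made 67% of their change in bond order on average, and the calculation assigns a synchronicity of 0.98 at the transition state. The skeleton next to the migrating hydrogen also responds, with C1-N2 with a bond order of 1.12 at the transition state and N2-C6 with a bond order of 1.54. The charges describe the nature of the moving hydrogen. The calculation gives a charge of 0.14 e on H1 at the reactant end of the path and a charge of -0.27 e on C1. At the saddle point it gives a charge of 0.31 e on H1 at the transition state and a charge of -0.41 e on C1.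

For the energies, the level is ωB97M-V/def2-TZVP//B3LYP-D3(BJ)/def2-SVP in the gas phase and the energies are given in electronic energy, unless something else is named; a barrier is counted from the minimum at the reactant end of the path. The calculation gives a barrier of 83.8 kcal/mol in electronic energy above the minimum at the reactant end of the path at ωB97M-V/def2-TZVP//B3LYP-D3(BJ)/def2-SVP in the gas phase. For the step as a whole it gives a reaction energy of 52.8 kcal/mol in electronic energy between the minima at the two ends of the path at ωB97M-V/def2-TZVP//B3LYP-D3(BJ)/def2-SVP in the gas phase.

The guesses can now be taken one at a time. On the height of the climb, the blind forecast of 68.0 kcal/mol for the barrier in electronic energy above the minimum at the reactant end of the path at ωB97M-V/def2-TZVP//B3LYP-D3(BJ)/def2-SVP in the gas phase came out 15.8 kcal/mol too low. On the forming bond, the blind forecast of 1.28 Å for N2-H1 at the transition state came out 0.14 Å too long, which counts as a hit. On the breaking bond, the forecast of 1.38 Å for C1-H1 came out 0.10 Å too short, which counts as a hit. On the place of the saddle point along the path, the blind forecast that the transition state would be late holds: the saddle point is late.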